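The 2-fluorophenyl member: `CC(C)/[CH:7]=[S+:3]/[O-:9].Fc1ccccc1[CH:1]=[CH2:4]>>CC(C)[C@H:7]1[S:3][O:9][CH2:4][C@@H:1]1c1ccccc1F`

The cyclobutyl member: `CC(C)/[CH:7]=[S+:3]/[O-:9].C1CC([CH:1]=[CH2:4])C1>>CC(C)[C@H:7]1[S:3][O:9][CH2:4][C@@H:1]1C1CCC1`

Taken from left to right as drawn, the one reaction is a 1,3-dipolar cycloaddition of a sulfine (a thiocarbonyl oxide) to an alkene and so is the other.

Same in both: the left-hand side holds the sulfine, with an isopropyl group on C7, S3 double-bonded to C7 and carrying the positive formal charge, and O9 on S3 carrying the negative one. Also the same: an alkene partner whose double bond joins C1 to the methylene end C4. Each right-hand side is one molecule, a five-membered ring running C7, S3, O9, C4, C1 and closing on C7. Two bonds are there that the left-hand side lacks: C7-C1 forms, and O9-C4 forms. What is gone: C7-S3 drops to a single bond, C1-C4 drops to a single bond, and the formal charges on S3 and O9 are absent from the right-hand side, which is neutral as drawn. All of that goes for both members.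

The one changed group is the substituent on C1. In the 2-fluorophenyl member it is a benzene ring joined to C1 through one ring carbon, with fluorine on the ring carbon next to that one. In the cyclobutyl member it is a four-membered carbon ring, also joined to C1 through one ring carbon. On the left-hand side the group stands on C1, an alkene carbon; on the right-hand side it stands on C1 as well, now a ring carbon bonded to C7 and C4. Either way the group sits on an atom whose bonds change; the fluorine lies further off, with two ring carbons between it and C1.

The reaction energies compared are electronic ones, for the gas phase; lower means more negative or less positive, and a lower member is named only where the two differ by more than 1.0 kcal/mol; both reaction energies are defined alike: the difference between the separate, relaxed molecules of the two sides, with the left-hand side subtracted; the four numbers rest on the structures optimised at B3LYP-D3(BJ)/def2-SVP.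

The 2-fluorophenyl member's reaction energy at M06-2X/def2-TZVP amounts to -35.0 kcal/mol, the cyclobutyl member's to -37.0 kcal/mol: the cyclobutyl member is lower in reaction energy by 2.0 kcal/mol.

The 2-fluorophenyl member has a reaction energy of -35.1 kcal/mol at ωB97M-V/def2-TZVP, the cyclobutyl member one of -36.3 kcal/mol, so that the cyclobutyl member lies 1.2 kcal/mol lower.

The difference, the cyclobutyl member's reaction energy less the 2-fluorophenyl member's, is itself a reaction energy: that of a formal exchange, the cyclobutyl member's reaction run forwards and the 2-fluorophenyl member's run backwards.

Putting ωB97M-V/def2-TZVP in place of M06-2X/def2-TZVP shifts the 2-fluorophenyl member's reaction energy by -0.1 kcal/mol and the cyclobutyl member's by +0.7 kcal/mol; with its sign, the difference is -2.0 kcal/mol before and -1.2 kcal/mol after the change, 0.8 kcal/mol apart.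

For 480 pairs from 376 reactions of the class, this change of level shifts a reaction energy by 0.6 kcal/mol and the difference within a pair by 0.3 kcal/mol, median sizes; in eight pairs out of ten the difference changes by at most 0.7 kcal/mol; a lower member can be named at M06-2X/def2-TZVP in 354 pairs: at ωB97M-V/def2-TZVP the same member is lower in 334, the other in none, and the call is too close in 20; this pair is part of that count.

In the case of one more pair from this class, the difference at M06-2X/def2-TZVP is kept as the estimate at ωB97M-V/def2-TZVP, with 0.7 kcal/mol either way covering eight cases out of ten; the ranking is kept in 334 of 354 ranked pairs; single reaction energies are shifted at least twice as much, 0.6 kcal/mol against 0.3 kcal/mol in the median; whether either level is right in itself, these counts do not say.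

Held against that rule, this pair's difference changes by 0.8 kcal/mol, outside the rule's 0.7 kcal/mol; at M06-2X/def2-TZVP as at ωB97M-V/def2-TZVP, the lower reaction energy belongs to the cyclobutyl member.

How often such an estimate holds was counted on some computed cases of the class; for further cases it may hold less often.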